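Let us start at the board with what sits on the reacting atoms. Here is the nitrile oxide, `Clc1ccccc1[C:8]#[N+:5][O-:1]`, and here is the alkyne, `C1CC1[C:3]#[CH:9]`. In the nitrile oxide we read a chain of three atoms, C8, N5 and O1. C8 is bonded to a phenyl ring, and that ring carries a chlorine on the carbon next to the one joined to C8. N5 stands in the middle with a formal positive charge, and O1 ends the chain with a formal negative charge. Neither N5 nor O1 carries any other group. In the alkyne we have two carbons joined by a triple bond. C3 carries a cyclopropyl group, and C9 carries a single hydrogen. The two ends of the chain differ, the two ends of the alkyne differ too, and we can lay one across the other in two ways.

Both ways end in a five-membered ring, an isoxazole. One way is drawn as `Clc1ccccc1[C:8]#[N+:5][O-:1].C1CC1[C:3]#[CH:9]>>Clc1ccccc1-[c:8]1[n:5][o:1][c:3](C2CC2)[cH:9]1`. Here C8-C9 forms and O1-C3 forms, and the product is `Clc1ccccc1-[c:8]1[cH:9][c:3](C2CC2)[o:1][n:5]1`. We call this the substituted carbon at oxygen path: the carbon bearing the cyclopropyl group ends up bonded to O1, and C9 ends up between C8 and C3. The other way is drawn as `Clc1ccccc1[C:8]#[N+:5][O-:1].C1CC1[C:3]#[CH:9]>>Clc1ccccc1-[c:8]1[n:5][o:1][cH:9][c:3]1C1CC1`. Here C8-C3 forms and O1-C9 forms, and the product is `Clc1ccccc1-[c:8]1[n:5][o:1][cH:9][c:3]1C1CC1`. We call this the substituted carbon at carbon path: C8 and C3 are neighbours in the ring, and the chlorophenyl ring and the cyclopropyl group sit on adjacent ring carbons.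

From these structures one would expect the two orientations to differ. The forecaster reasoned that C8 and C9 would carry the larger orbital coefficients at their ends. It reasoned that matching large with large should pair C8 with C9. It thought that the twisted chlorophenyl ring on C8 would stand in the way of a cyclopropyl group arriving there. It thought that C3 would meet no substituent at the small oxygen end. It also thought that the cyclopropyl group should polarize the alkyne slightly and that C9 would become the more nucleophilic carbon. The forecaster expected that the substituted carbon at oxygen path would have the lower barrier.

Unless the sentence names something else, read every energy as electronic energy at ωB97M-V/def2-TZVP on geometries from B3LYP-D3(BJ)/def2-SVP in the gas phase and every barrier as measured from the separated molecules. On the two barriers: the blind forecast that the substituted carbon at oxygen path would have the lower barrier does not hold: the barrier in electronic energy above the separated molecules at ωB97M-V/def2-TZVP//B3LYP-D3(BJ)/def2-SVP in the gas phase on the substituted carbon at oxygen path, 15.1 kcal/mol, and that on the substituted carbon at carbon path, 15.3 kcal/mol, are about the same. Written as one gap, the barrier in electronic energy above the separated molecules at ωB97M-V/def2-TZVP//B3LYP-D3(BJ)/def2-SVP in the gas phase of the substituted carbon at carbon path and that of the substituted carbon at oxygen path lie 0.2 kcal/mol apart, which counts as about the same. The substituted carbon at oxygen path and the substituted carbon at carbon path lie too close to name a winner.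

Now we turn to the two saddle points. At each transition state the reacting atoms form a ring of five atoms. The bond orders are of Wiberg's kind, in the IAO basis, at B3LYP-D3(BJ)/def2-SVP. How far have the new bonds come there? The transition state is early in both paths. We take the substituted carbon at oxygen path and its two new bonds. C8-C9 has covered 23% of the way to its product bond order at the transition state of the substituted carbon at oxygen path, and O1-C3 has covered 15% of the way to its product bond order. Next we take the substituted carbon at carbon path. C8-C3 has covered 22% of the way to its product bond order at the transition state of the substituted carbon at carbon path, and O1-C9 has covered 20% of the way to its product bond order. At the transition state of the substituted carbon at carbon path, C8-C3 and O1-C9 are about equally far along.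

What do the two transition states look like when we set them beside each other? The mean share of their change in bond order that the two forming bonds have made at the transition state of the substituted carbon at oxygen path, 19%, and that at the transition state of the substituted carbon at carbon path, 21%, are about the same. We can also write the synchronicity of each on the board: the synchronicity at the transition state of the substituted carbon at carbon path, 0.95, is larger than that at the transition state of the substituted carbon at oxygen path, 0.79.

Now the products, the two isoxazoles drawn above. The reaction energy in electronic energy between the separate, relaxed molecules of the two sides at ωB97M-V/def2-TZVP//B3LYP-D3(BJ)/def2-SVP in the gas phase on the substituted carbon at oxygen path, -85.6 kcal/mol, is lower than that on the substituted carbon at carbon path, -82.2 kcal/mol. Our last line on the board brings the two barriers from the method that gave the geometries: the barrier in electronic energy above the separated molecules at B3LYP-D3(BJ)/def2-SVP in the gas phase on the substituted carbon at oxygen path, 10.9 kcal/mol, and that on the substituted carbon at carbon path, 11.2 kcal/mol, are about the same.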